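In `C[C:1](=O)[N:3](C)/[C:4](C)=[N:6]/C(F)F>>C[C:1](=O)[N:6](C(F)F)/[C:4](C)=[N:3]/C`, the bond C1-N6 has to be made and the bond C1-N3 has to be broken. As drawn, from left to right, this step is a 1,3-shift of an acyl group between the two nitrogens of an amidine. The reactant is an acetylated amidine. C1 is the carbonyl carbon of the acetyl group: it carries a methyl group and a doubly bonded oxygen, and its third bond runs to N3. N3 also bears a methyl group and is joined by a single bond to C4, the amidine carbon, which carries a methyl group of its own. C4 is joined by a double bond to N6, and N6 bears a difluoromethyl group. In the product, C1 is attached to N6, which then has three single bonds: to C1, to C4 and to the carbon of the difluoromethyl group. N3-C4 rises to a double bond, and C4-N6 drops to a single bond. N3 ends with two neighbours, its methyl carbon and C4. Nothing was optimised in a solvent model: the gas-phase geometries are kept, and the energy in such a model is computed on them as they are; the level is B3LYP-D3(BJ)/def2-SVP throughout, and the kind of energy is electronic; the zero of every barrier is the reactant at its lowest located minimum. For this step the calculation gives a barrier of 28.9 kcal/mol in the gas phase and of 27.5 kcal/mol in a conductor-like polarizable continuum model of toluene; the shift with the change of medium is -1.4 kcal/mol. In the class as counted, 86 steps, this change of medium moves the barrier by -1.1 kcal/mol in the median; -2.0 kcal/mol to -0.4 kcal/mol covers eight of ten steps; this step belongs to those counted and lies within that span. Should a further step of the class come up, the barrier in the conductor-like model of toluene is estimated as the one in the gas phase less 1.1 kcal/mol, the margin being 0.9 kcal/mol, the span's greatest distance from the median; the margin is as wide as the shift scatters in the class and says nothing of a model's accuracy; at 0.9 kcal/mol the margin is over half of the median's 1.1 kcal/mol: the rule says which way the barrier shifts rather than how far. This step's barrier by the rule is 28.9 kcal/mol less 1.1 kcal/mol, which is 27.8 kcal/mol; in the conductor-like model of toluene the calculation finds 27.5 kcal/mol; the two lie 0.3 kcal/mol apart, inside the margin; with nothing taken off the gap would be 1.4 kcal/mol.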